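Across `CC(C)[SiH2:9][C:4](C)=[O:1]>>CC(C)[SiH2:9][O:1][C:4]C`, Si9-O1 forms. Si9-C4 breaks in the same step. The step drawn here, read from left to right, is a 1,2-shift of silicon from carbon to oxygen in an acylsilane.

What does the starting molecule hold at the reacting atoms? Its carbonyl carbon, C4, has three neighbours: a methyl group, the silicon Si9, and the oxygen O1, joined to it by a double bond. O1 is terminal and bonded to C4 alone. Si9 has four single bonds: to C4, to the secondary carbon of an isopropyl group, and to two hydrogens. No atom bears a formal charge, and no ring is drawn.

Which atoms take part in the change? There are three: Si9, C4 and O1. The isopropyl group and the two hydrogens stay on Si9, and the methyl group stays on C4. None of these groups has a bond that changes in the drawn reaction.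

What becomes of the link between C4 and O1? The two atoms stay joined, and C4-O1 drops to a single bond. Of the three bonds that change, this one is neither made nor lost.

What is new in the product? The new bond is Si9-O1, and silicon now bears oxygen in place of carbon. O1 now bears two single bonds, one to Si9 and one to C4. C4 now bears just two neighbours, its methyl group and O1, and no hydrogen: it is drawn as a neutral carbene carbon. The product contains the same atoms as the reactant, so the two are isomers.

On geometries from B3LYP-D3(BJ)/def2-SVP throughout: electronic energies in the gas phase, with barriers from the reactant at its lowest located minimum.

This step's barrier is 36.6 kcal/mol at B3LYP-D3(BJ)/def2-SVP and 33.0 kcal/mol at B3LYP-D3(BJ)/def2-TZVP: it moves by -3.6 kcal/mol. Of its class 77 steps are computed alike: for them that move has a median of -3.6 kcal/mol, and eight of ten lie between -4.1 kcal/mol and -3.2 kcal/mol: this step lies inside that span. For a next step of this class computed alike: add the class's median to the barrier at B3LYP-D3(BJ)/def2-SVP and allow for 0.5 kcal/mol: in eight of ten or more of these steps the sum lay that near the barrier at B3LYP-D3(BJ)/def2-TZVP. For this step too the sum came within the allowance: 33.0 kcal/mol, 0.0 kcal/mol from its barrier at B3LYP-D3(BJ)/def2-TZVP; without the median added the miss is 3.6 kcal/mol; this step is one of the 77 steps counted.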